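Student: What do the atoms do on the way from the two reactants to the ring?

Let us take it slowly and begin at the reactant end, with the reaction as drawn: `CN(C)C(=O)[CH:1]=[N+:4]=[N-:8].COC[C:3]#[CH:9]>>COC[C:3]1=[CH:9][N:8]=[N:4][C@@H:1]1C(=O)N(C)C`. The step drawn here, read from left to right, is a 1,3-dipolar cycloaddition of a diazo compound to an alkyne.

Read the left side atom by atom. In `CN(C)C(=O)[CH:1]=[N+:4]=[N-:8]`, C1 carries one hydrogen and the dimethylamide group, and a double bond joins it to N4. N4 bears the formal positive charge, and another double bond joins it to N8, the terminal nitrogen, which bears the formal negative charge. C1, N4 and N8 are a chain of three atoms. In `[CH:9]#[C:3]COC`, a triple bond joins C3 to C9. C9 is the terminal carbon and carries one hydrogen, and C3 carries the methoxymethyl group.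

Now read the right side. C1 is bonded to C3, and N8 is bonded to C9: two bonds form in this step, one at each end of the chain. Follow the ring round, from C1 to C3, C9, N8, N4 and back to C1, and you count five atoms. C1-N4 drops to a single bond. C3-C9 is drawn triple on the left and double on the right. The two formal charges are gone on the right.

Two conventions come in here, and I give them once. The setting, unless another is named: electronic energy, B3LYP-D3(BJ)/def2-SVP, the gas phase, with a barrier measured from the complex of the two partners. By bond order is meant the Wiberg bond order in the IAO basis.

Put your finger on the pair C1 and C3, and on the pair N8 and C9. 3% into the stretch of the path in which the bonds change, the electronic energy at B3LYP-D3(BJ)/def2-SVP in the gas phase stands at 10.8 kcal/mol above the complex of the two partners; C1-C3 is 2.57 Å long (bond order 0.07), N8-C9 is 2.58 Å long (0.06).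

How high is the barrier? The climb comes out as a 19.5 kcal/mol barrier at B3LYP-D3(BJ)/def2-SVP in the gas phase, in electronic energy, above the complex of the two partners. Beside it stands a 21.9 kcal/mol barrier at ωB97M-V/def2-TZVP//B3LYP-D3(BJ)/def2-SVP in the gas phase, in electronic energy, above the complex of the two partners.

Where does the transition state lie? The transition state is reached at 32% of the stretch of the path in which the bonds change.

How far have the bond changes come there? Judged by how far the bond changes have come at the transition state, 28% on average (under 40% early, over 60% late), the transition state is early; the per cent of the stretch says where it lies on the way, which is another measure. The path has a single stage.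

Now go past the transition state and look again at C1-C3 and N8-C9. 76% into the stretch of the path in which the bonds change, the electronic energy at B3LYP-D3(BJ)/def2-SVP in the gas phase stands at 12.8 kcal/mol below the complex of the two partners; C1-C3 is 1.68 Å long (bond order 0.88), N8-C9 is 1.86 Å long (0.80). From the point at 76% of that stretch the energy has 31.1 kcal/mol yet to fall to the minimum at the product end of the path. The calculation gives a reaction energy of -43.9 kcal/mol at B3LYP-D3(BJ)/def2-SVP in the gas phase, in electronic energy, between the minima at the two ends of the path.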